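`CO[c:9]1[cH:2][cH:7]o[cH:5]1.C1CC1[CH:8]=[O:6]>>CO[C:9]1=[CH:2][C@H:7]2O[C@@H:5]1[C@H:8](C1CC1)[O:6]2`

`CO[c:9]1[cH:2][cH:7]o[cH:5]1.C[CH:8]=[O:6]>>CO[C:9]1=[CH:2][C@@H:7]2O[C@H:5]1[C@@H:8](C)[O:6]2`

The two reactions drawn here belong to one class: read from left to right, each is a hetero-Diels-Alder reaction of a diene with a heterodienophile.

Same in both: the diene is a furan with a methoxy group on C9, its ring running C9, C2, C7, the ring oxygen, C5. The carbons next to the ring oxygen are C5 and C7, the two ends of the diene C5-C9-C2-C7. Each partner is an aldehyde, with the carbon-oxygen double bond C8-O6 and a hydrogen on C8: cyclopropanecarbaldehyde in the cyclopropyl member, acetaldehyde in the methyl member. In both reactions two bonds form, C5-C8 and C7-O6, and none breaks as drawn. C8-O6 drops to a single bond, C5-C9 and C2-C7 each drop to a single bond, and C9-C2 rises to a double bond. The one changed group is the substituent on C8: a cyclopropyl ring in the cyclopropyl member, a methyl group in the methyl member. It sits directly on a reacting atom, C8, one end of the new C5-C8 bond. Each product is a bridged bicycle with C5 and C7 as bridgeheads. The furan oxygen is the one-atom bridge, C9-C2 is a two-atom bridge carrying the methoxy group, and C8-O6 is the other two-atom bridge, carrying the varied group.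

All barriers here come from one level, B3LYP-D3(BJ)/def2-SVP, in the gas phase; which barrier is the lower is said only for gaps over 1.0 kcal/mol; the zero of both barriers is the separated molecules; no structure is optimised anew for the other kind of energy: geometries and harmonic frequencies are those of B3LYP-D3(BJ)/def2-SVP; for the free energies every molecule counts as an ideal gas at 1 atm and 298.15 K; the free energy, unlike the electronic energy, counts that two separate molecules give up free motion to reach one saddle point.

In electronic energy the barrier is 22.0 kcal/mol for the cyclopropyl member and 19.4 kcal/mol for the methyl member; the gap is 2.6 kcal/mol, and the lower barrier is the methyl member's.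

For the cyclopropyl member the barrier in free energy is 36.7 kcal/mol, for the methyl member it is 34.7 kcal/mol; between the two lies a gap of 2.0 kcal/mol, the methyl member being the lower.

The change from electronic energy to free energy moves the cyclopropyl member's barrier by +14.7 kcal/mol and the methyl member's by +15.3 kcal/mol; taken as the methyl member's barrier less the cyclopropyl member's, the gap is -2.6 kcal/mol in electronic energy and -2.0 kcal/mol in free energy, a move of 0.6 kcal/mol.

Taking the counted pairs of the class together, 509 pairs of 516 reactions, the median size of a barrier's move is 15.2 kcal/mol, that of a gap's move 0.4 kcal/mol; 0.7 kcal/mol or less holds for eight of ten gaps; counted over the 357 pairs whose gap is called in electronic energy: the same order in free energy in 325, the other order in none, too close to call in 32; the count holds this pair too.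

Should a further pair of this class come up, the gap in electronic energy stands for the gap in free energy, give or take 0.7 kcal/mol in eight cases of ten; the barriers themselves move at least twice as far: 15.2 kcal/mol in the median against 0.4 kcal/mol; these numbers leave aside how near the harmonic treatment comes to the truth.

The gap of this pair moves by 0.6 kcal/mol, which lies within the 0.7 kcal/mol of eight in ten; the methyl member has the lower barrier in electronic energy and in free energy alike: the order holds.

How often such an estimate holds was counted on some computed cases of the class; for further cases it may hold less often.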